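Which bonds have to be made, which have to drop in order in `CC(Cl)=[C:5]=[O:3].CO[C:8](C)=[C:6]=O>>CO[C@@:8]1(C)/[C:5](=C(/C)Cl)[O:3][C:6]1=O`, and what does the barrier of this step come to?

As drawn, from left to right, this step is a [2+2] cycloaddition of two ketenes to a 4-alkylidene beta-lactone (the diketene type).

Two bonds have to be made, C8-C5 and C6-O3, and no bond breaks outright. C8-C6 drops to a single bond, and C5-O3 drops to a single bond.

The chlorine-bearing ketene brings C5 and O3. C5 is its central carbon, doubly bonded to O3 on one side and, on the other, to a carbon that carries a chlorine atom and a methyl group. The methoxy-bearing ketene brings C8 and C6. C6 is its central carbon, doubly bonded to C8 on one side and to a terminal oxygen on the other, and C8 is its outer carbon, which carries a methoxy group and a methyl group. Every species as drawn is neutral, with no formal charge on any atom.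

Each ketene reacts through one of its two cumulated double bonds: the carbon-oxygen one in the chlorine-bearing ketene, the carbon-carbon one in the methoxy-bearing ketene. The other double bond of each stays in place. The new bonds join these two pairs of atoms crosswise: the outer carbon C8 bonds to the central carbon C5, and the central carbon C6 bonds to the oxygen O3.

The product holds a four-membered ring of three carbons and one oxygen, in the sequence C8, C5, O3, C6. C8 is now a stereocentre with four single bonds, C5 bears the exocyclic double bond to the carbon with chlorine and methyl, and C6 is the carbonyl carbon of the lactone.

B3LYP-D3(BJ)/def2-SVP for energies, geometries and harmonic frequencies alike, ideal gases at 298.15 K and 1 atm each; in this class two molecules meet at the saddle point, and barriers count from the separated molecules. Added here are the changes in zero-point energy and thermal enthalpy and the entropy term, which is minus the temperature times the change in entropy. The barrier goes from 6.9 kcal/mol in electronic energy to 21.3 kcal/mol in free energy: by +14.4 kcal/mol. Two molecules become one unit at the saddle point, so free motion turns into vibration: the entropy term alone comes to +14.1 kcal/mol. 272 reactions counted for the class: a median correction of +14.0 kcal/mol, four in five between +13.1 kcal/mol and +14.9 kcal/mol; here it lies inside that range. Among these reactions a correction of +14.0 kcal/mol brought the electronic barrier to the one in free energy, within a margin of 0.9 kcal/mol, in at least four cases in five. This reaction's own sum, 20.9 kcal/mol, misses the computed 21.3 kcal/mol by 0.4 kcal/mol: inside the margin.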